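Note to self, starting at the reacting atoms: on the left, `c1ccc([C:5](=[O:9])[N-:8][N+:1]#[C:4]c2ccncc2)cc1`, a phenyl ring sits on the carbonyl carbon C5, and a pyridine ring sits on C4, attached through the carbon opposite its ring nitrogen. The right side is `c1ccc(-[c:5]2[o:9][c:4](-c3ccncc3)[n:1][n:8]2)cc1`. The step drawn here, read from left to right, is a ring closure of an N-acyl nitrile imine to a 1,3,4-oxadiazole.

The reactant is an open chain: C5, double-bonded to O9, is joined to N8, N8 is joined to N1, and N1 is joined to C4 by a triple bond. N8 carries a formal negative charge and N1 a formal positive charge, and neither nitrogen bears a hydrogen. C4 has two neighbours in this drawing, N1 and a carbon of the pyridine ring. O9 has one neighbour, C5.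

The product is a neutral molecule with no formal charges anywhere. Its new five-membered ring runs C5, O9, C4, N1, N8, with the two nitrogens adjacent and the oxygen between the two carbons. The one new bond is C4-O9, which closes the ring, and the drawing has no bond that breaks. C4 now has three neighbours and O9 has two. With localised bonds written into the ring, C5-O9 drops to a single bond, N8-C5 rises to a double bond, and C4-N1 goes from a triple bond to a double bond.

All energies are electronic energies in the gas phase; the geometries come from B3LYP-D3(BJ)/def2-SVP and stay the same at both levels; reaction energies are differences between the reactant and the product, each at its lowest located minimum. For this step the calculation gives a reaction energy of -31.9 kcal/mol at B3LYP/def2-SVP and of -32.9 kcal/mol at B3LYP-D3(BJ)/def2-SVP; the shift is -1.0 kcal/mol. Over 134 counted steps of this class, the shift has a median of -0.9 kcal/mol, eight of ten from -1.0 kcal/mol to -0.5 kcal/mol; this step, one of those counted, lies at the lower end of that span. For a further step in this class, the reaction energy at B3LYP-D3(BJ)/def2-SVP is estimated as the one at B3LYP/def2-SVP less 0.9 kcal/mol, usually to within 0.4 kcal/mol, that span's farthest reach from its median; the margin tells how well the one level can stand in for the other in this class, not how accurate either is. For this step the rule yields -31.9 kcal/mol less 0.9 kcal/mol, that is -32.8 kcal/mol; the calculation at B3LYP-D3(BJ)/def2-SVP has -32.9 kcal/mol, 0.1 kcal/mol away, inside the margin.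

How often such an estimate holds was counted on some computed cases of the class; for further cases it may hold less often.

B3LYP-D3(BJ)/def2-SVP puts this step's reaction energy too high: on the same geometries ωB97M-V/def2-TZVP gives -42.0 kcal/mol.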